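Start with the two rings: `FC(F)(F)[C:8]1=[CH:9][CH2:5]C[CH2:3]1` and `C[Si](C)(C)[C:8]1=[CH:9][CH2:5]C[CH2:3]1`, five-membered, with one double bond each, between C8 and C9. The only difference is the group on C8: trifluoromethyl in one member, trimethylsilyl in the other. Neither departing hydrogen sits on C8. H3 leaves C3, the ring carbon right beside C8, and H5 leaves C5, which is joined to C9. H5-H3 forms, H5-C5 and C3-H3 break, C5-C9 rises to a double bond, C8-C3 rises to a double bond, and C9-C8 drops to a single bond. So the varied group stands on an atom of the old double bond, next to one of the carbons that gives up a hydrogen. The products are `FC(F)(F)C1=CCC=C1` or `C[Si](C)(C)C1=CCC=C1`, plus hydrogen.

The forecaster pictured a fairly nonpolar transition state. It reasoned that a group on C8 could act only through the developing diene and the partial charge at C3. The forecaster argued that the trifluoromethyl group would pull density away from C8 and slightly from C3. It thought that group would offer no particular help while C3 lost its hydrogen. The forecaster thought the silicon-carbon bonds of the trimethylsilyl group could feed the growing pi system. Silicon should also ease any positive character building at C3 while C3-H3 stretched. The forecaster expected the trimethylsilyl barrier to lie below the trifluoromethyl one, and it concluded with a figure for the gap.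

Energies now. Barriers are counted from the reactant at its lowest located minimum; unless something else is named they are given in electronic energy, in the gas phase, at ωB97M-V/def2-TZVP//B3LYP-D3(BJ)/def2-SVP. The blind forecast that the trimethylsilyl member would have the lower barrier holds: the barrier in electronic energy above the reactant at its lowest located minimum at ωB97M-V/def2-TZVP//B3LYP-D3(BJ)/def2-SVP in the gas phase for the trifluoromethyl member, 65.7 kcal/mol, is higher than that for the trimethylsilyl member, 64.2 kcal/mol. On the size of the gap, the blind forecast of 1.5 kcal/mol for the gap by which the trimethylsilyl member would lie below the other, both barriers taken in electronic energy above the reactant at its lowest located minimum at ωB97M-V/def2-TZVP//B3LYP-D3(BJ)/def2-SVP in the gas phase, came out exactly right, which counts as a hit. The barrier in electronic energy above the reactant at its lowest located minimum at ωB97M-V/def2-TZVP//B3LYP-D3(BJ)/def2-SVP in the gas phase of the trimethylsilyl member lies 1.5 kcal/mol below that of the trifluoromethyl member.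

Now into the two transition states. The bond orders are of Wiberg's kind, in the IAO basis, at B3LYP-D3(BJ)/def2-SVP. Start at C3, the carbon beside the varied group, then go on to C5 and the forming H5-H3. The two members are about the same in the mean share of their change in bond order that the three forming and breaking bonds have made, the share of its change in bond order that H5-H3 has made, the share of its change in bond order that H5-C5 has made, the share of its change in bond order that C3-H3 has made and the synchronicity, all at the transition state. Next, the two breaking bonds, set against each other inside each member. At the transition state of the trifluoromethyl member, H5-C5 and C3-H3 are about equally far along, and at the transition state of the trimethylsilyl member, H5-C5 and C3-H3 are about equally far along. How far along the path do they stand? The transition state is central in both members. At the end of the step, the reaction energy in electronic energy between the separate, relaxed molecules of the two sides at ωB97M-V/def2-TZVP//B3LYP-D3(BJ)/def2-SVP in the gas phase for the trifluoromethyl member, 33.5 kcal/mol, and that for the trimethylsilyl member, 32.5 kcal/mol, are about the same. Back to the two barriers once more, the barrier in electronic energy above the reactant at its lowest located minimum at B3LYP-D3(BJ)/def2-SVP in the gas phase for the trimethylsilyl member, 60.5 kcal/mol, is lower than that for the trifluoromethyl member, 62.2 kcal/mol.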